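`C/[CH:9]=[CH:1]/Cl.Fc1cc(F)cc([C:3](=[O:6])[O:5][OH:2])c1>>C[C@@H:9]1[C@@H:1](Cl)[O:2]1.Fc1cc(F)cc([C:3]([OH:6])=[O:5])c1`

`C/[CH:9]=[CH:1]/CC#N.Fc1cc(F)cc([C:3](=[O:6])[O:5][OH:2])c1>>C[C@@H:9]1[C@@H:1](CC#N)[O:2]1.Fc1cc(F)cc([C:3]([OH:6])=[O:5])c1`

As drawn, from left to right, either reaction is an epoxidation of an alkene by a peracid (the Prilezhaev reaction).

Both the chloro member and the cyanomethyl member use the same oxidant, a peracid built on a benzene ring with two fluorine atoms, each meta to the ring carbon that carries C3. C3 holds the carbonyl oxygen O6 and the peroxide chain O5, O2, H2. The partner in both is an alkene with a trans double bond between C9 and C1, and C9 carries a methyl group. O2 is the oxygen handed to the alkene: C9-O2 forms and C1-O2 forms, while O2-O5 breaks. H2 changes oxygens, as O2-H2 breaks and H2-O6 forms. C9-C1 drops to a single bond. On the acid side, O5-C3 rises to a double bond and C3-O6 drops to a single bond. The one change between the two reactions is the group on C1. In the chloro member a chlorine atom sits directly on C1; in the cyanomethyl member a methylene carbon sits on C1 and bears a cyano group. Either way the group is attached to an atom that gains a bond, and it stays attached there in the product. One product is an epoxide, a three-membered ring of two carbons and one oxygen, with the methyl group on one ring carbon and the varied group on the other. The other product, the same in both, is the difluorobenzoic acid.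

Which barrier is the lower is said only for gaps over 1.0 kcal/mol; a barrier means, for both members, the height above the separated molecules; the level and the medium stay the same throughout: B3LYP-D3(BJ)/def2-SVP, in the gas phase; each structure is optimised at B3LYP-D3(BJ)/def2-SVP, and the harmonic frequencies are computed on it at the same level; for the free energies every molecule counts as an ideal gas at 1 atm and 298.15 K; two freely moving molecules have become one body at the saddle point, which trades translation and rotation for vibration, and the free energy counts this trade where the electronic energy does not. The chloro member comes to a barrier of 12.0 kcal/mol in electronic energy, the cyanomethyl member to one of 10.8 kcal/mol: the cyanomethyl member has the lower barrier, by 1.2 kcal/mol. In free energy the calculation gives 23.1 kcal/mol for the chloro member and 21.6 kcal/mol for the cyanomethyl member: the two lie 1.5 kcal/mol apart, and the cyanomethyl member has the lower barrier. The chloro member's barrier moves by +11.1 kcal/mol from electronic energy to free energy, the cyanomethyl member's by +10.8 kcal/mol: the gap (the cyanomethyl member's barrier less the chloro member's) goes from -1.2 kcal/mol to -1.5 kcal/mol and so moves by 0.3 kcal/mol. Among 551 counted pairs that 404 reactions of the class form, a single barrier moves by a median of 10.9 kcal/mol, the gap of a pair by a median of 0.3 kcal/mol, signs left aside; eight of ten gaps stay within 0.8 kcal/mol; of the 390 pairs whose gap is called in electronic energy, the order in free energy is the same in 361, the reverse in none and too close to call in 29; this pair is among those counted. With a further pair of the class in view, the gap in free energy is usually found within 0.8 kcal/mol of the gap in electronic energy; a single barrier is another matter: its median move, 10.9 kcal/mol, is at least twice the gap's, 0.3 kcal/mol; the 0.8 kcal/mol comes from the spread of the gaps' moves and says nothing of the error of the harmonic treatment. The gap of this pair moves by 0.3 kcal/mol, which lies within the 0.8 kcal/mol that covers eight cases of ten; the pair's order holds: the cyanomethyl member has the lower barrier in electronic energy and in free energy.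

How often such an estimate holds was counted on some computed cases of the class; for further cases it may hold less often.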